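`CC(C)[CH:5]=[C:2]=O.CC(C)[CH:6]=[C:3]=O`

Let us start with what is drawn on the board. We have two copies of one molecule. Each carries an isopropyl group on a carbon that is doubly bonded to a second carbon, and that second carbon is doubly bonded to oxygen. In one copy the isopropyl group stands on C5 and the oxygen on C2; in the other copy the isopropyl group stands on C6 and the oxygen on C3. Each of C5 and C6 also carries one hydrogen. Written out with labels, the step runs `CC(C)[CH:5]=[C:2]=O.CC(C)[CH:6]=[C:3]=O>>CC(C)[C@@H:5]1[C:2](=O)[C@@H:6](C(C)C)[C:3]1=O`.

As drawn, from left to right, this step is a [2+2] cycloaddition of two ketenes to a cyclobutane-1,3-dione.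

Reading the two sides against each other, C5-C3 forms and C2-C6 forms, while C5-C2 drops to a single bond and C6-C3 drops to a single bond. In the product, C2 is bonded to C5 and C6, C3 is bonded to C5 and C6, and each of C2 and C3 keeps its oxygen.

The saddle point of this step and the minima on both sides were optimised at B3LYP-D3(BJ)/def2-SVP. Every other level we look at is a single point on those structures. How high is the saddle point at that level? What do the two other levels give for it, and what do they give for the step as a whole?

Barriers are counted from the separated molecules; unless something else is named they are given in electronic energy, in the gas phase, at B3LYP-D3(BJ)/def2-SVP.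

For the saddle point, the calculation finds a barrier of 12.8 kcal/mol in electronic energy above the separated molecules at B3LYP-D3(BJ)/def2-SVP in the gas phase. The next single point brings a barrier of 18.1 kcal/mol in electronic energy above the separated molecules at M06-2X/def2-TZVP//B3LYP-D3(BJ)/def2-SVP in the gas phase. The remaining single point brings a barrier of 15.4 kcal/mol in electronic energy above the separated molecules at ωB97X-D/6-311+G(d,p)//B3LYP-D3(BJ)/def2-SVP in the gas phase.

Now the whole step, from the two separated ketene molecules to the ring. For this we write down a -32.5 kcal/mol reaction energy in electronic energy between the separate, relaxed molecules of the two sides at B3LYP-D3(BJ)/def2-SVP in the gas phase. Next on the board goes a -26.4 kcal/mol reaction energy in electronic energy between the separate, relaxed molecules of the two sides at M06-2X/def2-TZVP//B3LYP-D3(BJ)/def2-SVP in the gas phase. Beneath it we put a -32.5 kcal/mol reaction energy in electronic energy between the separate, relaxed molecules of the two sides at ωB97X-D/6-311+G(d,p)//B3LYP-D3(BJ)/def2-SVP in the gas phase.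

Back to the saddle point, then, and to the size of each shift against the level of the optimised structures, taking the single points in the same order.

In electronic energy in the gas phase, the change from B3LYP-D3(BJ)/def2-SVP to M06-2X/def2-TZVP//B3LYP-D3(BJ)/def2-SVP raises the barrier, counted from the separated molecules, by 5.3 kcal/mol.

In electronic energy in the gas phase, the change from B3LYP-D3(BJ)/def2-SVP to ωB97X-D/6-311+G(d,p)//B3LYP-D3(BJ)/def2-SVP raises the barrier, counted from the separated molecules, by 2.6 kcal/mol.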